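The groups on the reacting atoms can be read straight off the drawing: `C/[CH:3]=[N+:1](/C)[O-:2].CCC[C:7]#[C:5]C>>CCC[C:7]1=[C:5](C)[C@@H:3](C)[N:1](C)[O:2]1`. In the left-hand molecule, C3 carries a methyl group and one hydrogen and stands in a double bond to N1. N1 carries a methyl group of its own and the formal positive charge, and O2, bonded to N1 alone, carries the formal negative charge. In the second molecule C5 and C7 share a triple bond; C5 carries a methyl group and C7 a propyl chain.

The right-hand side shows which ends meet. C3-C5 is a new bond and O2-C7 is a new bond, so the alkyne carbon with the methyl group goes to C3 and the alkyne carbon with the propyl chain goes to O2. C3-N1 is drawn double on the left and single on the right, and C5-C7 is drawn triple on the left and double on the right. The drawn product holds a five-membered ring. Its members, in order, are N1, O2, C7, C5 and C3. On the right, C3 carries its methyl group and its hydrogen, and neither N1 nor O2 carries a formal charge.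

As drawn, from left to right, this step is a 1,3-dipolar cycloaddition of a nitrone to an alkyne.

Following the step needs a common ground for the numbers. The setting, unless another is named: electronic energy, B3LYP-D3(BJ)/def2-SVP, the gas phase, with a barrier measured from the complex of the two partners. Bond orders are Wiberg bond orders in the IAO basis. How far apart do C3 and C5 stand, and O2 and C7, at the opening point of the stretch? Once 1% of the stretch of the path in which the bonds change lies behind, the electronic energy at B3LYP-D3(BJ)/def2-SVP in the gas phase has come to 11.3 kcal/mol above the complex of the two partners; C3-C5 measures 2.71 Å (bond order 0.05), O2-C7 measures 2.50 Å (0.06).

The saddle point of the path comes next. Where does the transition state lie? The transition state lies at 40% of the stretch of the path in which the bonds change.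

How high does the saddle point stand? The calculation finds a barrier of 20.4 kcal/mol at B3LYP-D3(BJ)/def2-SVP in the gas phase, in electronic energy, above the complex of the two partners. Next to it stands a barrier of 22.8 kcal/mol at ωB97M-V/def2-TZVP//B3LYP-D3(BJ)/def2-SVP in the gas phase, in electronic energy, above the complex of the two partners.

How far have the bond changes come at that point? Judged by how far the bond changes have come at the transition state, 31% on average (under 40% early, over 60% late), the transition state is early; the per cent of the stretch says where it lies on the way, which is another measure. The path has a single stage.

The atoms to look at now are again C3, C5, O2 and C7. What lengths and bond orders do C3-C5 and O2-C7 reach at the close of the stretch? Once 99% of the stretch of the path in which the bonds change lies behind, the electronic energy at B3LYP-D3(BJ)/def2-SVP in the gas phase has come to 23.9 kcal/mol below the complex of the two partners; C3-C5 measures 1.55 Å (bond order 0.95), O2-C7 measures 1.47 Å (0.95).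

At 99% of that stretch the path is not yet at its end: the energy there lies 13.9 kcal/mol above the minimum at the product end of the path. The step has a reaction energy of -37.8 kcal/mol at B3LYP-D3(BJ)/def2-SVP in the gas phase, in electronic energy, between the minima at the two ends of the path.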